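`[CH2:2]=[O+:5][O-:7].COC(=O)[C:1](F)=[CH2:4]>>COC(=O)[C@@:1]1(F)[O:7][O:5][CH2:2][CH2:4]1`

`[CH2:2]=[O+:5][O-:7].COC(=O)[C:1](Br)=[CH2:4]>>COC(=O)[C@:1]1(Br)[O:7][O:5][CH2:2][CH2:4]1`

One class holds both reactions shown: taken from left to right as drawn, either one is a 1,3-dipolar cycloaddition of a carbonyl oxide to an alkene.

A fluorine atom on C1 in the fluoro member is a bromine atom on C1 in the bromo member, and that exchange is the single change between the two reactions as drawn, apart from the products' configuration at C1, which is arbitrary because each reaction gives both enantiomers. The left-hand side of each reaction holds two molecules. One is the carbonyl oxide, a three-atom chain in which C2 is double-bonded to O5, O5 carries a positive formal charge and the terminal O7 a negative one. The other is an alkene whose methylene end C4 is double-bonded to C1, and C1 bears the halogen and a methoxycarbonyl group. The right-hand side of each reaction holds one neutral molecule, built on a five-membered ring of three carbon atoms and two adjacent oxygen atoms. Two bonds are new on that side in both members: C2-C4 forms between the two methylene carbons, and O7-C1 forms between the terminal oxygen and the halogen-bearing carbon. C2-O5 drops to a single bond, C4-C1 drops to a single bond, and both formal charges are gone. The ring runs C1, O7, O5, C2, C4 and back to C1. The exchanged halogen is bonded directly to C1 on both sides, and C1 is itself an atom whose bonds change: an alkene carbon on the left, a ring carbon bonded to O7 on the right.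

Structures are not part of the comparison: reactants and products are those optimised at B3LYP-D3(BJ)/def2-SVP for both levels; for both members the reaction energy is taken between the separate, relaxed molecules of the two sides, right-hand side less left-hand side; gas phase and electronic energy are common to the four reaction energies; which member has the lower, that is the more negative, reaction energy is said only for differences above 1.0 kcal/mol.

At M06-2X/def2-TZVP the reaction energy of the fluoro member is -75.3 kcal/mol and that of the bromo member -69.7 kcal/mol; the difference comes to 5.6 kcal/mol, and the lower value belongs to the fluoro member.

For the reaction energy at ωB97M-V/def2-TZVP the calculation returns -75.7 kcal/mol for the fluoro member and -70.0 kcal/mol for the bromo member: a difference of 5.7 kcal/mol, and the fluoro member lies lower.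

On paper, the bromo member's reaction forwards and the fluoro member's backwards add up to an exchange, whose energy is the bromo member's reaction energy less the fluoro member's.

The fluoro member's reaction energy shifts by -0.4 kcal/mol between M06-2X/def2-TZVP and ωB97M-V/def2-TZVP; the bromo member's shifts by -0.3 kcal/mol; the difference was +5.6 kcal/mol and becomes +5.7 kcal/mol: a change of 0.1 kcal/mol.

From 175 reactions of this class 196 pairs were formed and counted: 0.3 kcal/mol is the median size of a difference's change, 0.3 kcal/mol that of a reaction energy's shift; in eight pairs out of ten the change is 0.5 kcal/mol or less; 128 pairs can be ranked at M06-2X/def2-TZVP, and at ωB97M-V/def2-TZVP the ranking is unchanged in 121, reversed in none and lost, as too close, in 7; that count includes this pair.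

If a further pair from the class is to be judged, the difference at M06-2X/def2-TZVP serves as the estimate at ωB97M-V/def2-TZVP, to within 0.5 kcal/mol eight times out of ten; the lower member stays the lower in 121 of 128 pairs that can be ranked; single reaction energies are shifted no more than differences in this class: 0.3 kcal/mol against 0.3 kcal/mol in the median; what is measured is the change of level, not the error of either level.

For this pair the rule is off by 0.1 kcal/mol, a miss within the 0.5 kcal/mol that covers eight pairs in ten; at M06-2X/def2-TZVP as at ωB97M-V/def2-TZVP, the lower reaction energy belongs to the fluoro member.

How often such an estimate holds was counted on some computed cases of the class; for further cases it may hold less often.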